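Before any number is quoted, look at what is drawn. The diene `[CH2:2]=[CH:3]/[CH:6]=[CH:7]/N(C)C` carries a dimethylamino group on C7, one end of its four-carbon chain; the other end, C2, is a plain methylene end. The alkene `[CH2:4]=[CH:5][N+](=O)[O-]` bears a nitro group on C5, and C4 is its methylene end. In the product `CN(C)[C@@H:7]1[CH:6]=[CH:3][CH2:2][CH2:4][C@@H:5]1[N+](=O)[O-]` a six-membered ring has closed, with the amino-bearing carbon and the nitro-bearing carbon as neighbours. C2-C4 forms and C7-C5 forms. C2-C3, C6-C7 and C4-C5 each drop to a single bond, and C3-C6 rises to a double bond. At the transition state the reacting atoms form a ring of six atoms, and its shape is endo.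

How high is the barrier? That question cannot be answered until two others are settled: which kind of energy is meant, and from where is the count taken?

A convention comes before anything else: what follows is electronic energy at ωB97M-V/def2-TZVP on geometries from B3LYP-D3(BJ)/def2-SVP in the gas phase wherever nothing else is named, with each barrier counted from the separated molecules. Under it the saddle point stands at a barrier of 6.0 kcal/mol in electronic energy above the separated molecules at ωB97M-V/def2-TZVP//B3LYP-D3(BJ)/def2-SVP in the gas phase.

What does each further kind of energy do to this figure? With the vibrational ground level included, the computed value is a barrier of 8.3 kcal/mol in electronic energy with zero-point energy above the separated molecules at ωB97M-V/def2-TZVP//B3LYP-D3(BJ)/def2-SVP in the gas phase. The thermal step comes next and yields a barrier of 7.4 kcal/mol in enthalpy above the separated molecules at ωB97M-V/def2-TZVP//B3LYP-D3(BJ)/def2-SVP in the gas phase. Then comes the free energy, and here the calculation finds a barrier of 21.9 kcal/mol in free energy (harmonic, 1 atm) above the separated molecules at ωB97M-V/def2-TZVP//B3LYP-D3(BJ)/def2-SVP in the gas phase. How are the softest vibrations handled? Treated in the other way, they lead to a barrier of 22.3 kcal/mol in free energy (low modes after Grimme, 1 atm) above the separated molecules at ωB97M-V/def2-TZVP//B3LYP-D3(BJ)/def2-SVP in the gas phase.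

A free energy also needs a standard state. For dissolved species the standard state is a concentration of one mole per litre in place of a pressure of one atmosphere. At that state the harmonic treatment has a barrier of 20.0 kcal/mol in free energy (harmonic, 1 M) above the separated molecules at ωB97M-V/def2-TZVP//B3LYP-D3(BJ)/def2-SVP in the gas phase, and the treatment of the soft modes has a barrier of 20.4 kcal/mol in free energy (low modes after Grimme, 1 M) above the separated molecules at ωB97M-V/def2-TZVP//B3LYP-D3(BJ)/def2-SVP in the gas phase.

Now the second question. From where else can the count be taken? With the other starting point the optimised structures yield a barrier of 9.7 kcal/mol in electronic energy above the complex of the two partners at ωB97M-V/def2-TZVP//B3LYP-D3(BJ)/def2-SVP in the gas phase. What becomes of the free energy at the same zero? The answer is a barrier of 12.4 kcal/mol in free energy (harmonic, 1 M) above the complex of the two partners at ωB97M-V/def2-TZVP//B3LYP-D3(BJ)/def2-SVP in the gas phase.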